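`C/[N+:7]([CH2-:3])=[CH:4]/[C:5](C)=O.C[Se][CH:1]=[CH2:2]`

What happens to the barrier and the transition state of this cycloaddition when the acetyl group on C4 is exchanged for a vinyl group?

The acetyl member starts from `C/[N+:7]([CH2-:3])=[CH:4]/[C:5](C)=O` and the vinyl member from `C=C/[CH:4]=[N+:7](/C)[CH2-:3]`, and each meets `C[Se][CH:1]=[CH2:2]`. In both members N7 joins C3 and C4. C3 is an unsubstituted methylene end. C4 bears the varied group, and a new bond forms at C4. On the selenide, C1 bears the selenium and C2 is an unsubstituted methylene end. The new bonds are C4-C1 and C3-C2, and the product holds a five-membered ring.

The forecaster reasoned that the acetyl group would pull down the empty orbital of the molecule carrying it. The forecaster reasoned that the filled orbital of the selenide could then reach that empty orbital. The forecaster judged the vinyl group a weak conjugating substituent. It thought the orbital gap would stay large in the vinyl member. The forecaster expected the acetyl member to have the lower barrier by a definite gap.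

Unless something else is named, an energy here is an electronic energy at ωB97M-V/def2-TZVP on geometries from B3LYP-D3(BJ)/def2-SVP in the gas phase, and a barrier is counted from the separated molecules. The blind forecast that the acetyl member would have the lower barrier does not hold: the barrier in electronic energy above the separated molecules at ωB97M-V/def2-TZVP//B3LYP-D3(BJ)/def2-SVP in the gas phase for the acetyl member, 2.9 kcal/mol, is higher than that for the vinyl member, -0.8 kcal/mol. On the margin, the blind forecast of 2.0 kcal/mol for the gap by which the acetyl member would lie below the other, both barriers taken in electronic energy above the separated molecules at ωB97M-V/def2-TZVP//B3LYP-D3(BJ)/def2-SVP in the gas phase, came out 5.7 kcal/mol too large. Going from acetyl to vinyl on C4, the calculation finds that the barrier in electronic energy above the separated molecules at ωB97M-V/def2-TZVP//B3LYP-D3(BJ)/def2-SVP in the gas phase of the vinyl member lies 3.7 kcal/mol below that of the acetyl member.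

Now the two transition states. The varied group stands on C4. The next bond to ask about is C4-C1. C4-C1 at the transition state of the vinyl member, 2.60 Å, is longer than that bond at the transition state of the acetyl member, 2.55 Å. At the methylene ends the bond in question is C3-C2. C3-C2 at the transition state of the vinyl member, 2.30 Å, is longer than that bond at the transition state of the acetyl member, 2.21 Å. Each member also has its own two forming bonds to set side by side. C3-C2 at the transition state of the acetyl member, 2.21 Å, is shorter than C4-C1, 2.55 Å, and C4-C1 at the transition state of the vinyl member, 2.60 Å, is longer than C3-C2, 2.30 Å.

Distances are one measure, and bond orders are another. Bond orders are Wiberg bond orders in the IAO basis, at B3LYP-D3(BJ)/def2-SVP. On that scale, the mean share of their change in bond order that the two forming bonds have made at the transition state of the vinyl member, 22%, is smaller than that at the transition state of the acetyl member, 28%. For the position on the path, the transition state is early in both members. How evenly do the two bonds change? The synchronicity at the transition state of the acetyl member, 0.75, and that at the transition state of the vinyl member, 0.76, are about the same.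

The step ends in the ring product, and here the reaction energy in electronic energy between the separate, relaxed molecules of the two sides at ωB97M-V/def2-TZVP//B3LYP-D3(BJ)/def2-SVP in the gas phase for the acetyl member, -55.3 kcal/mol, is higher than that for the vinyl member, -68.5 kcal/mol. A second pair of barriers stands beside the first: the barrier in electronic energy above the separated molecules at B3LYP-D3(BJ)/def2-SVP in the gas phase for the acetyl member, -1.2 kcal/mol, is higher than that for the vinyl member, -3.6 kcal/mol.

Does the C3-C2 distance at the transition state go along with the barrier in this pair?

In this pair the lower barrier in electronic energy above the separated molecules at ωB97M-V/def2-TZVP//B3LYP-D3(BJ)/def2-SVP in the gas phase goes with the longer C3-C2 distance at the transition state.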